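`Fc1ccccc1[C:2]#[N+:1][S-:7].FC(F)[C:4]#[CH:6]>>Fc1ccccc1-[c:2]1[n:1][s:7][c:4](C(F)F)[cH:6]1`

`Fc1ccccc1[C:2]#[N+:1][S-:7].CO[C:4]#[CH:6]>>CO[c:4]1[s:7][n:1][c:2](-c2ccccc2F)[cH:6]1`

As drawn, from left to right, either reaction is a 1,3-dipolar cycloaddition of a nitrile sulfide to an alkyne.

One change separates the two drawings: the group on C4 of the alkyne is difluoromethyl in the difluoromethyl member and methoxy in the methoxy member. Difluoromethyl joins C4 through its carbon, which also bears two fluorines and a hydrogen. Methoxy joins C4 through its oxygen, which also carries a methyl group. The nitrile sulfide is the same molecule in both reactions: the atoms C2, N1 and S7 form a chain, with a triple bond between C2 and N1, a positive formal charge on N1 and a negative one on S7. C2 carries a benzene ring, and the ring carbon next to the point of attachment bears a fluorine. Each alkyne is terminal: C6 bears a hydrogen, C4 bears the varied group, and a triple bond joins the two. In both reactions two bonds form, C2-C6 and S7-C4. The varied group therefore sits directly on an atom that gains a bond, namely C4, and that atom takes the sulfur end of the nitrile sulfide. C2-N1 and C6-C4 stay in the products as ring bonds. Each product is an isothiazole, a five-membered ring with sulfur and nitrogen bonded to each other. Going round it, the ring atoms are S7, N1, C2, C6 and C4, with the fluorophenyl ring on C2, the hydrogen on C6 and the varied group on C4.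

No structure is optimised anew for either level: the geometries are those of B3LYP-D3(BJ)/def2-SVP; a barrier means, for both members, the height above the separated molecules; gaps of 1.0 kcal/mol or less are left uncalled; electronic energy and the gas phase hold for every barrier here.

At B3LYP/def2-SVP one finds a barrier of 11.8 kcal/mol for the difluoromethyl member and of 14.5 kcal/mol for the methoxy member: the difluoromethyl member has the lower one, by 2.7 kcal/mol.

The barriers at B3LYP-D3(BJ)/def2-SVP are 4.9 kcal/mol for the difluoromethyl member and 8.1 kcal/mol for the methoxy member; the difluoromethyl member's is the lower by 3.2 kcal/mol.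

From B3LYP/def2-SVP to B3LYP-D3(BJ)/def2-SVP the difluoromethyl member's barrier moves by -6.9 kcal/mol and the methoxy member's by -6.4 kcal/mol; the gap between the two, counted as the methoxy member's barrier less the difluoromethyl member's, changes from +2.7 kcal/mol to +3.2 kcal/mol, by 0.5 kcal/mol.

For the 312 pairs counted in this class, which 247 reactions make up, 7.7 kcal/mol is the median size of a barrier's move and 0.3 kcal/mol that of a gap's; eight of ten gaps move by 0.8 kcal/mol or less; where the gap is called at B3LYP/def2-SVP, in 111 pairs, the order holds at B3LYP-D3(BJ)/def2-SVP in 79, turns in 5 and is too close to call in 27; this pair is among those counted.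

If a further pair of this class is in question, take the gap at B3LYP/def2-SVP as the estimate of the gap at B3LYP-D3(BJ)/def2-SVP, usually to within 0.8 kcal/mol; a single barrier is another matter: its median move, 7.7 kcal/mol, is at least twice the gap's, 0.3 kcal/mol; how true either level is lies outside these numbers.

For this pair the gap's move is 0.5 kcal/mol: within the 0.8 kcal/mol of eight in ten; the difluoromethyl member has the lower barrier at B3LYP/def2-SVP and at B3LYP-D3(BJ)/def2-SVP alike: the order holds.

How often such an estimate holds was counted on some computed cases of the class; for further cases it may hold less often.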